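`C[C:1]([CH:7]=[CH2:4])=[CH2:2].C[N:8]=[O:3]>>C[C:1]1=[CH:7][CH2:4][N:8](C)[O:3][CH2:2]1`

`N#C[C:1]([CH:7]=[CH2:4])=[CH2:2].C[N:8]=[O:3]>>C[N:8]1[CH2:4][CH:7]=[C:1](C#N)[CH2:2][O:3]1`

Each of the two reactions drawn here, read from left to right, is a hetero-Diels-Alder reaction of a diene with a heterodienophile.

Common to the methyl member and the cyano member are the heterodienophile and the labelled atoms that react. The heterodienophile is nitrosomethane, whose N8 carries a methyl group and a double bond to O3. The diene has two carbon-carbon double bonds, C1-C2 and C4-C7, joined through the single bond C7-C1, with methylene ends at C2 and C4. Two bonds form, C4-N8 and C2-O3, and no bond breaks. C1-C2, C4-C7 and N8-O3 each drop to a single bond, and C7-C1 rises to a double bond. The one group that differs stands on C1, an inner carbon of the diene: a methyl group in the methyl member, a cyano group in the cyano member. C1 is directly bonded to C2, an atom of the new C2-O3 bond. Each product is a ring of six atoms, running C1, C7, C4, N8, O3, C2, with the methyl group on N8 and the changed group on C1.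

The numbers compared are electronic energies at B3LYP-D3(BJ)/def2-SVP; either member's barrier starts from the separated molecules; a gap is called only where it is larger than 1.0 kcal/mol; one set of geometries, from the gas phase, serves both media.

In the gas phase the calculation gives 5.4 kcal/mol for the methyl member and 4.0 kcal/mol for the cyano member, a gap of 1.4 kcal/mol with the cyano member as the lower.

The methyl member comes to a barrier of 6.3 kcal/mol in a conductor-like polarizable continuum model of acetonitrile, the cyano member to one of 5.2 kcal/mol: the cyano member has the lower one, by 1.1 kcal/mol.

The barriers move by +0.9 kcal/mol for the methyl member and by +1.2 kcal/mol for the cyano member between the gas phase and the conductor-like model of acetonitrile; the gap between the two, counted as the cyano member's barrier less the methyl member's, changes from -1.4 kcal/mol to -1.1 kcal/mol, by 0.3 kcal/mol.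

Among 501 counted pairs that 513 reactions of the class form, the same change of medium moves a barrier by 0.9 kcal/mol in the median and a pair's gap by 0.6 kcal/mol, sizes without sign; eight of ten gaps move by 1.3 kcal/mol or less; 350 of the pairs have a gap that is called in the gas phase: in the conductor-like model of acetonitrile the order is kept in 322 of these, turned round in none and too close to call in 28; this pair is among those counted.

As for a further pair of this class, the gap in the conductor-like model of acetonitrile is usually found within 1.3 kcal/mol of the gap in the gas phase; a barrier by itself moves by 0.9 kcal/mol in the median, more than a gap (0.6 kcal/mol) but less than twice as far; how true the continuum model is lies outside these numbers.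

This pair's own move of the gap, 0.3 kcal/mol, lies within the 1.3 kcal/mol of eight in ten; the cyano member has the lower barrier in the gas phase and in the conductor-like model of acetonitrile alike: the order holds.

How often such an estimate holds was counted on some computed cases of the class; for further cases it may hold less often.

On the same geometries the more reliable ωB97M-V/def2-TZVP gives gas-phase barriers of 14.8 kcal/mol for the methyl member and 13.2 kcal/mol for the cyano member.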